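`O=[C:5]1[C:8](=[O:9])[CH2:3][CH:2]=[CH:7]1`

Let us draw the ring of five atoms in which everything happens: C5, C8, C3, C2 and C7. It is the carbon ring of the reactant itself, `O=[C:5]1[C:8](=[O:9])[CH2:3][CH:2]=[CH:7]1`. C5 and C8 are neighbours and each carries an oxygen; C8 holds O9. C3 is the methylene carbon next to C8, and C2 and C7 share the double bond that leads round to C5 again.

On the product side we have two molecules, `O=[C:5]=[CH:7][CH:2]=[CH2:3]` and `[O+:9]#[C-:8]`. C8 leaves the ring with O9. For that, two ring bonds of C8 have to go: C8-C3 breaks, and C8-C5 breaks. What remains is an open chain of four carbons. In it C3-C2 rises to a double bond, C2-C7 drops to a single bond, and C7-C5 rises to a double bond. O9-C8 is drawn double in the reactant and triple in the small product.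

What do we want to know? Do the two bonds of C8 change together or one after the other? Where on the path does the transition state lie? How high is the barrier?

Two conventions go on the board, and then we walk. For the bonds, by bond order is meant the Wiberg bond order in the IAO basis. For the energies, unless something else is named, an energy here is an electronic energy at B3LYP-D3(BJ)/def2-SVP in the gas phase, and a barrier is counted from the minimum at the reactant end of the path.

We start from the reactant end and keep our eyes on C8 and its two ring neighbours, the methylene carbon on one side and the carbonyl carbon on the other. The calculation finds that at 27% of the stretch of the path in which the bonds change the electronic energy at B3LYP-D3(BJ)/def2-SVP in the gas phase is 33.6 kcal/mol above the minimum at the reactant end of the path, with C8-C3 at 2.12 Å (bond order 0.50), C8-C5 at 1.59 Å (0.86).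

Next we want the top of the profile. The calculation places it so that the transition state lies at 59% of the stretch of the path in which the bonds change. The climb comes out as a barrier of 41.4 kcal/mol in electronic energy above the minimum at the reactant end of the path at B3LYP-D3(BJ)/def2-SVP in the gas phase. On the same geometries the calculation gives a barrier of 42.6 kcal/mol in electronic energy above the minimum at the reactant end of the path at ωB97M-V/def2-TZVP//B3LYP-D3(BJ)/def2-SVP in the gas phase.

Now we go on toward the product end and look once more at the same two distances around C8. How does C8 stand to C3 and to C5 there? According to the calculation, at 74% of the stretch of the path in which the bonds change the electronic energy at B3LYP-D3(BJ)/def2-SVP in the gas phase is 38.9 kcal/mol above the minimum at the reactant end of the path, with C8-C3 at 2.63 Å (bond order 0.08), C8-C5 at 2.10 Å (0.28).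

That leaves the question of sequence for the two bonds of C8, and the calculation says that along the path C8-C3 changes before C8-C5.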